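`Cl[C:8]#[N+:2][N-:6]c1ccccc1.CCOC[C:5]#[CH:3]>>CCOC[c:5]1[n:6](-c2ccccc2)[n:2][c:8](Cl)[cH:3]1`

`c1ccc([N-:6][N+:2]#[CH:8])cc1.CCOC[C:5]#[CH:3]>>CCOC[c:5]1[n:6](-c2ccccc2)[n:2][cH:8][cH:3]1`

The two reactions drawn here belong to one class: read from left to right, each is a 1,3-dipolar cycloaddition of a nitrile imine to an alkyne.

Same in both reactions: the alkyne partner, the phenyl group and the atoms that react. The alkyne is a terminal one: C3 carries a hydrogen atom, and C5 carries the ethoxymethyl group, a short ether side chain. The nitrile imine is a chain of three atoms, C8, N2 and N6, drawn with a triple bond C8-N2, a positive charge on N2 and a negative charge on N6. The phenyl group sits on N6.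

Two bonds form, the same two in each reaction: C8-C3 and N6-C5. They join the two ends of the nitrile imine chain to the two alkyne carbons. No bond is drawn as breaking; the triple bonds C8-N2 and C3-C5 end up as bonds of the new ring.

The one group that is changed sits on C8: the chloro member has a chlorine atom there, the hydrogen member a hydrogen atom. C8 is itself an atom that takes on a new bond, C8-C3, so the changed group stands directly on a reacting atom.

Each product is a pyrazole, a five-membered ring of N6, N2, C8, C3 and C5. The phenyl group stays on N6, the ethoxymethyl group on C5 and the hydrogen atom on C3. C8 keeps its chlorine atom in the chloro member and its hydrogen atom in the hydrogen member.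

Which barrier is the lower is said only for gaps over 1.0 kcal/mol; the barriers are told in electronic energy, in the gas phase; no structure is optimised anew for either level: the geometries are those of B3LYP-D3(BJ)/def2-SVP; the two barriers have one kind of zero: the separated molecules.

At M06-2X/def2-TZVP the calculation gives 5.7 kcal/mol for the chloro member and 9.0 kcal/mol for the hydrogen member, a gap of 3.3 kcal/mol with the chloro member as the lower.

At ωB97M-V/def2-TZVP, the chloro member has a barrier of 4.3 kcal/mol and the hydrogen member one of 7.6 kcal/mol; the chloro member's is the lower by 3.3 kcal/mol.

Between M06-2X/def2-TZVP and ωB97M-V/def2-TZVP the two barriers move by -1.4 kcal/mol (the chloro member) and -1.4 kcal/mol (the hydrogen member); the gap, the hydrogen member's barrier less the chloro member's, stays at +3.3 kcal/mol: no move, to the tenth.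

Across 97 counted pairs of 120 reactions in this class, by size, the median move is 1.6 kcal/mol for a barrier and 0.2 kcal/mol for a gap, and eight gaps of ten move by 0.6 kcal/mol or less; 60 of the pairs have a gap that is called at M06-2X/def2-TZVP: at ωB97M-V/def2-TZVP the order is kept in 56 of these, turned round in none and too close to call in 4; this pair is among those counted.

Turning to a further pair of the class, the gap at M06-2X/def2-TZVP stands for the gap at ωB97M-V/def2-TZVP, give or take 0.6 kcal/mol in eight cases of ten; against a gap's 0.2 kcal/mol, a barrier's own median move is 1.6 kcal/mol: twice as much or more; these numbers leave aside how near either level comes to the truth.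

With 0.0 kcal/mol, the move of this pair's gap lies within the 0.6 kcal/mol that eight of ten keep; the order of the two holds, with the chloro member the lower at M06-2X/def2-TZVP as at ωB97M-V/def2-TZVP.

How often such an estimate holds was counted on some computed cases of the class; for further cases it may hold less often.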